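The forecaster could see the structures, the bonds that change, the level and the medium, and it could see no number of the calculation. The reaction as drawn: `C([N:9]([C@H](CC)c1ccn(n1)-c1ccc(cc1)C(F)(F)F)[C@H](C)c1ccccc1)CC[CH2:2][Br:1]>>[CH2:2]1[N+:9](CCC1)([C@H](CC)c1ccn(-c2ccc(cc2)C(F)(F)F)n1)[C@H](C)c1ccccc1.[Br-:1]`.

What happens here is a ring closure in which an amine drives out bromide from its own chain.

In the reactant N9 bears a four-carbon chain that ends in C2 and Br1. N9-C2 forms and C2-Br1 breaks. The product is a cation with a five-membered ring, beside a bromide anion.

How high should the barrier be? The forecaster reasoned that a neutral molecule parting into a cation and an anion would find nothing to stabilise the developing charge. It expected help from bromide as a good leaving group and from an unhindered primary carbon at C2. It thought the large aromatic groups could stabilise the growing ion pair. It expected the two branched substituents on N9 to raise the barrier as that nitrogen moves toward a quaternary centre. The electron-poor pyrazole should slightly reduce the donor strength of N9. The short tether should cost some orbital overlap. The forecaster weighed these effects against each other and named a single value.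

What should the transition state look like? The forecaster reasoned that considerable charge transfer would be needed before the carbon-bromine bond yields. It expected a late transition state with C2-Br1 strongly stretched and N9-C2 close to a finished ammonium bond.

Now the calculation. The neural network potential OrbMol v2 produced both energies and geometries. Values are gas-phase electronic energy, counted from the reactant-side minimum, if nothing else is said.

How high is the barrier? The computation returns a barrier of 28.2 kcal/mol. The blind guess of 26.0 kcal/mol for the barrier lies 2.2 kcal/mol under the calculated value. The barrier comes from a single initial conformer.

What does the whole step cost? The answer here is a reaction energy of 9.9 kcal/mol, from one end of the path to the other, the products staying together as an ion pair.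

What does the forming bond look like? Bond orders are Wiberg's, taken from GFN2-xTB. The saddle point carries a bond order of 0.34 for N9-C2 at the transition state. The optimised structures have N9-C2 of length 1.53 Å at the product end of the path and N9-C2 measuring 2.06 Å in the transition structure. The guess of 2.02 Å for N9-C2 is 0.04 Å shorter than the calculated value.

And the breaking bond? The saddle point carries a bond order of 0.52 for C2-Br1. The optimised structures have C2-Br1 measuring 1.96 Å at the path's reactant end and C2-Br1 measuring 2.56 Å at the saddle. The guess of 2.60 Å for C2-Br1 is 0.04 Å longer than the calculated value. The bond orders and lengths put the saddle earlier than the forecaster described, with N9-C2 further from a finished ammonium bond. The potential was built to copy ωB97M-V/def2-TZVPD. The reaction energy is uphill only because nothing solvates the ions in the gas phase: in a polar solvent such a ring closure runs downhill, to the ammonium salt.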